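What the forecaster had in front of it were the structures of the two molecules, the bonds that change, the level, the medium and the question asked; it had no number of the calculation. The drawing gives the connectivity and leaves open how far each bond has come at the transition state and how high that point lies. The reaction as drawn is `C[N:1]=[N+:4]=[N-:2].CC(=O)OC[C:7]1=[CH:3]CCC1>>CC(=O)OC[C@:7]12CCC[C@H:3]1[N:1](C)[N:4]=[N:2]2`. The step drawn here, read from left to right, is a 1,3-dipolar cycloaddition of an azide to an alkene. Partner A is `C[N:1]=[N+:4]=[N-:2]`, which bears N1, N2 and N4, and partner B is `CC(=O)OC[C:7]1=[CH:3]CCC1`, which bears C3 and C7.

In partner A a methyl group stands on N1, and N4 is the central atom of the chain that ends in N2. The carbon ring of partner B has five members. Its double bond joins C3 and C7. C7 carries the methylene group that links it to the ester group, and C3 carries a hydrogen. Two bonds form, N1-C3 and N2-C7. The product as drawn holds a new five-membered ring with three nitrogens in it, fused to the carbon ring.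

From the structures the forecaster reasoned that this barrier would be the price of bringing two closed-shell pi systems together against their repulsion. The forecaster judged the ester oxygen too remote from the double bond to act strongly on the alkene. The forecaster expected this addition to be slow and expected the fully substituted C7 of the product to add to the cost. It reasoned that N2 would therefore lag behind N1 in its approach, with the N2-C7 distance noticeably longer than the N1-C3 distance at the transition state. The forecaster guessed a barrier above the complex of the two partners and a length for each of the two bonds. The forecaster pictured both bonds roughly midway to full length and a reaction at most moderately exothermic; it concluded that the transition state would be central.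

The geometry comes next. The optimised saddle point has N1-C3 at 2.18 Å at the transition state. The forecast of 2.15 Å for N1-C3 proved 0.03 Å too short, which counts as a hit. Across the ring, the same structure has N2-C7 at 2.21 Å. The forecast of 2.35 Å for N2-C7 proved 0.14 Å too long, which counts as a hit. N1-C3 at the transition state, 2.18 Å, and N2-C7, 2.21 Å, are about the same. For scale, the calculation places N1-C3 at 1.46 Å at the product end of the path and N2-C7 at 1.49 Å.

Lengths alone leave open how much bonding exists at that geometry. Bond orders are Wiberg bond orders in the IAO basis and charges are IAO charges, at B3LYP-D3(BJ)/def2-SVP. The saddle point carries N1-C3 with a bond order of 0.30 at the transition state and N2-C7 with a bond order of 0.30. The azide chain there has N1-N4 with a bond order of 1.44 and N4-N2 with a bond order of 2.09, and the carbon ring has C3-C7 with a bond order of 1.51. Along the reaction coordinate, the path runs in one stage, and along the path N2-C7 and N1-C3 change together. At the transition state, N2-C7 and N1-C3 are about equally far along. N1-C3 has made 31% of its change in bond order at the transition state, and N2-C7 has made 32% of its change in bond order. On average the two forming bonds stand at 31% of their change in bond order. The blind forecast that the transition state would be central does not hold: the transition state is early.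

Charge moves between the molecules as well: partner A has taken up 0.05 e of charge at the transition state, and partner B has given up 0.05 e of charge at the transition state. On the azide end, the calculation has -0.28 e on N1 at the reactant end of the path and then -0.21 e on N1 at the transition state. The alkene carbon bonded to it has -0.14 e on C3 at the reactant end of the path and then -0.09 e on C3 at the transition state.

Energy is the remaining question. Unless something else is named, an energy here is an electronic energy at ωB97M-V/def2-TZVP on geometries from B3LYP-D3(BJ)/def2-SVP in the gas phase and a barrier is counted from the complex of the two partners. The step as a whole comes out with a reaction energy that comes to -31.6 kcal/mol in electronic energy between the minima at the two ends of the path at ωB97M-V/def2-TZVP//B3LYP-D3(BJ)/def2-SVP in the gas phase. The climb to the saddle point can be divided between the cost of deforming each molecule and what the two gain from each other. The 19.8 kcal/mol of electronic energy to distort partner A, the 6.4 kcal/mol of electronic energy to distort partner B and the electronic interaction energy of -15.9 kcal/mol between them add up to the barrier of 10.3 kcal/mol in electronic energy above the separated molecules at B3LYP-D3(BJ)/def2-SVP in the gas phase. The electronic distortion energy of partner B at B3LYP-D3(BJ)/def2-SVP in the gas phase, 6.4 kcal/mol, is smaller than that of partner A, 19.8 kcal/mol. The last energy to give is a barrier of 21.0 kcal/mol in electronic energy above the complex of the two partners at ωB97M-V/def2-TZVP//B3LYP-D3(BJ)/def2-SVP in the gas phase. The blind forecast of 25.0 kcal/mol for the barrier in electronic energy above the complex of the two partners at ωB97M-V/def2-TZVP//B3LYP-D3(BJ)/def2-SVP in the gas phase proved 4.0 kcal/mol too high.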